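`O=c1o[cH:5][cH:4][c:9](C(F)(F)F)[cH:8]1.CO[C:2]#[C:7]C`

Reading the drawing, C8 carries one hydrogen and is bonded to the carbonyl carbon and to C9, which bears the trifluoromethyl group. C5 carries one hydrogen and is bonded to the ring oxygen. On the other partner, C2 bears a methoxy group and C7 a methyl group. The whole step as drawn is `O=c1o[cH:5][cH:4][c:9](C(F)(F)F)[cH:8]1.CO[C:2]#[C:7]C>>CO[C:2]1=[C:7](C)[C@@H:5]2OC(=O)[C@H:8]1[C:9](C(F)(F)F)=[CH:4]2`. As drawn, from left to right, this step is a Diels-Alder reaction of a 2-pyrone with an alkyne.

The left side holds two molecules. The pyrone, `O=c1cc(C(F)(F)F)cco1`, is a six-membered ring of five carbons and one oxygen, with a carbonyl group on a carbon beside that oxygen. The alkyne, `C[C:7]#[C:2]OC`, is a short open chain with its triple bond between C2 and C7. The right side holds one molecule, `COC1=C(C)[C@H]2C=C(C(F)(F)F)[C@@H]1C(=O)O2`, a bridged bicyclic lactone.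

Two bonds form. The new bond C8-C2 joins the carbon beside the carbonyl group to the alkyne carbon with the methoxy group. The new bond C5-C7 joins the carbon beside the ring oxygen to the alkyne carbon with the methyl group. No bond breaks outright in the drawing. Within the pyrone, C8-C9 and C4-C5 each drop to a single bond, and C9-C4 rises to a double bond. C2-C7 drops to a double bond, which makes an enol ether in the product. C5 and C8 are the two bridgehead carbons, and both are drawn as stereocentres. Three bridges of two atoms link them: C7 with C2, C4 with C9, and the ring oxygen with the carbonyl carbon.

By reaction energy is meant the difference between the separate, relaxed molecules of the two sides; the comparison is of electronic energies in the gas phase; one set of geometries, optimised at B3LYP-D3(BJ)/def2-SVP, serves both levels. For this step the calculation gives a reaction energy of -36.7 kcal/mol at B3LYP/def2-SVP and of -46.2 kcal/mol at B3LYP-D3(BJ)/def2-SVP; the shift is -9.5 kcal/mol. Within the class, over 389 counted steps, the shift has its median at -9.0 kcal/mol; -10.6 kcal/mol to -7.8 kcal/mol holds eight of ten; this step is among those counted and lies inside that span. For a further step of this class, its reaction energy at B3LYP/def2-SVP less 9.0 kcal/mol stands for the one at B3LYP-D3(BJ)/def2-SVP, allowing 1.6 kcal/mol, as far as that span reaches from the median; the margin tells how well the one level can stand in for the other in this class, not how accurate either is. Applied to this step, the rule turns -36.7 kcal/mol into -45.7 kcal/mol (less 9.0 kcal/mol); the value computed at B3LYP-D3(BJ)/def2-SVP is -46.2 kcal/mol; the difference, 0.5 kcal/mol, is inside the margin.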